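`CC(C)C[C:7](=[O:6])[CH:1]=[C:2]=[O:3].FC(F)(F)[CH:4]=[O:9]>>CC(C)C[C:7]1=[CH:1][C:2](=[O:3])[O:9][C@H:4](C(F)(F)F)[O:6]1`

`CC(C)C[C:7](=[O:6])[CH:1]=[C:2]=[O:3].[CH2:4]=[O:9]>>CC(C)C[C:7]1=[CH:1][C:2](=[O:3])[O:9][CH2:4][O:6]1`

Taken from left to right as drawn, the one reaction is a [4+2] cycloaddition of an alpha-oxoketene with a carbonyl compound to a 1,3-dioxin-4-one and so is the other.

The same alpha-oxoketene stands on the left-hand side of both reactions. An isobutyl group sits on the ketone carbon C7, which bears O6 and is joined through C1 to the ketene carbon C2. Beside this molecule stands a carbonyl compound, with C4 double-bonded to O9: trifluoroacetaldehyde in the trifluoromethyl member, formaldehyde in the hydrogen member. The right-hand side of each reaction is one molecule, with a six-membered ring made up of C7, C1, C2, O9, C4 and O6.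

That ring contains two bonds absent from the left-hand side: O6-C4 and C2-O9 form. No pair of atoms bonded on the left is parted on the right; what is gone is one bond of each of three double bonds. C4-O9 drops to a single bond, O6-C7 drops to a single bond, and C1-C2 drops to a single bond. C7-C1 rises to a double bond.

The one group that is changed sits on C4: a trifluoromethyl group in the trifluoromethyl member, a hydrogen atom in the hydrogen member. C4 is an atom whose bonds change, so the group stands directly on such an atom on both sides. On the left, C4 is the aldehyde carbon; on the right, it is the ring carbon between O6 and O9.

Only the level changes; the reaction energies stay electronic and in the gas phase; which member has the lower, that is the more negative, reaction energy is said only for differences above 1.0 kcal/mol; structures are not part of the comparison: reactants and products are those optimised at B3LYP-D3(BJ)/def2-SVP for both levels; either member's reaction energy is a difference between the separate, relaxed molecules of the two sides: right-hand side less left-hand side.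

At B3LYP-D3(BJ)/def2-SVP, -36.6 kcal/mol is computed as the reaction energy of the trifluoromethyl member, -37.1 kcal/mol as that of the hydrogen member: too close to call, the difference being 0.5 kcal/mol.

For the reaction energy at ωB97M-V/def2-TZVP the calculation returns -33.3 kcal/mol for the trifluoromethyl member and -36.1 kcal/mol for the hydrogen member; the hydrogen member's reaction energy is the lower of the two, by 2.8 kcal/mol.

The hydrogen member's reaction energy less the trifluoromethyl member's equals the energy of an exchange on paper, in which the hydrogen member's reaction runs forwards and the trifluoromethyl member's backwards.

The step from B3LYP-D3(BJ)/def2-SVP to ωB97M-V/def2-TZVP changes the reaction energy of the trifluoromethyl member by +3.3 kcal/mol and that of the hydrogen member by +1.0 kcal/mol; the difference was -0.5 kcal/mol and becomes -2.8 kcal/mol: a change of 2.3 kcal/mol.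

From 468 reactions of this class 824 pairs were formed and counted: one reaction energy shifts by 1.3 kcal/mol and a pair's difference by 0.6 kcal/mol (median sizes); in eight pairs out of ten the difference changes by 1.4 kcal/mol at most; 551 pairs can be ranked at B3LYP-D3(BJ)/def2-SVP, and at ωB97M-V/def2-TZVP the ranking is unchanged in 472, reversed in 1 and lost, as too close, in 78; this pair was itself counted.

Looking ahead to the next pair of this class, estimate the difference at ωB97M-V/def2-TZVP by the one at B3LYP-D3(BJ)/def2-SVP; eight times out of ten the two lie within 1.4 kcal/mol; the ranking is kept in 472 of 551 ranked pairs; one reaction energy alone shifts by 1.3 kcal/mol in the median, at least double the 0.6 kcal/mol of a difference; whether either level is right in itself, these counts do not say.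

The rule, applied to this pair, misses by 2.3 kcal/mol, outside the 1.4 kcal/mol allowed; the call is too close at B3LYP-D3(BJ)/def2-SVP; at ωB97M-V/def2-TZVP the lower reaction energy belongs to the hydrogen member.

How often such an estimate holds was counted on some computed cases of the class; for further cases it may hold less often.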